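The bonds at issue in `COC[C:2]#[C:1][CH2:5][O:4][S:7]C(C)(C)C>>COC[C:2](=[C:1]=[CH2:5])[S@@:7](C(C)(C)C)=[O:4]` are C2-S7, which has to be made, and C5-O4, which has to be broken. The step drawn here, read from left to right, is a [2,3]-sigmatropic rearrangement of a propargylic sulfenate to an allenyl sulfoxide. The reactant, `COC[C:2]#[C:1][CH2:5][O:4][S:7]C(C)(C)C`, is an open chain. Its C2 carries a methoxymethyl group and is triple-bonded to C1; C1 bears the methylene carbon C5, which holds two hydrogens and is singly bonded to O4. O4 is singly bonded to S7, a divalent sulfur whose other partner is the carbon of a tert-butyl group. The product, `COC[C:2](=[C:1]=[CH2:5])[S@@:7](C(C)(C)C)=[O:4]`, holds an allene unit: C1-C5 rises to a double bond, C2-C1 is a double bond where the reactant has a triple bond, and C5 ends the chain as a methylene group. C1, the central carbon of that unit, bears no hydrogen. C2 now carries S7 beside the methoxymethyl group. At S7, O4-S7 rises to a double bond, the third partner being the tert-butyl carbon, and the sulfur is drawn with a defined configuration, a stereocentre absent from the reactant. Electronic energies in the gas phase are used throughout; each reaction energy is taken between the reactant and the product, each at its lowest located minimum; one set of geometries, optimised at B3LYP-D3(BJ)/def2-SVP, serves both levels. For this step the calculation gives a reaction energy of -2.1 kcal/mol at M06-2X/def2-TZVP and of -5.1 kcal/mol at ωB97M-V/def2-TZVP: a shift of -3.0 kcal/mol. In this class, with 138 steps counted, shifts run from -3.4 kcal/mol to -1.9 kcal/mol in eight cases of ten, with a median of -2.6 kcal/mol; this step, one of those counted, lies inside that span. On a further step of the class, the reaction energy at ωB97M-V/def2-TZVP is estimated as the one at M06-2X/def2-TZVP less 2.6 kcal/mol, with a margin of 0.8 kcal/mol, as far as that span reaches from the median; that margin is on the change of level alone. For this step the rule yields -2.1 kcal/mol less 2.6 kcal/mol, that is -4.7 kcal/mol; at ωB97M-V/def2-TZVP the calculation gives -5.1 kcal/mol; the two values lie 0.4 kcal/mol apart, inside the margin; without the median shift the two values lie 3.0 kcal/mol apart.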